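The bonds to be made in `COC[N:5]=[N+:9]=[N-:8].C/[CH:4]=[CH:1]/C1CCC1>>COC[N:5]1[N:9]=[N:8][C@@H:1](C2CCC2)[C@@H:4]1C` are N5-C4 and N8-C1. N5 and N8 are the two ends of the azide, with N9 between them, and C4 and C1 are the two carbons of the alkene `C/[CH:4]=[CH:1]/C1CCC1`. C4 carries the methyl group and C1 the cyclobutyl ring. C4-C1 drops to a single bond, N5-N9 drops to a single bond, and a ring of five atoms closes, running N5, N9, N8, C1, C4.

A second reaction uses the same alkene and changes one group. The methoxymethyl azide `COC[N:5]=[N+:9]=[N-:8]` is exchanged for the cyanomethyl azide `N#CC[N:5]=[N+:9]=[N-:8]`. The position that varies is the group on N5, an atom that gains a bond in the step. Both groups attach to N5 through a methylene carbon. On that carbon, the oxygen of the methoxy group gives way to the carbon of the cyano group.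

What does this exchange do to the barrier? Does it touch N5-C4, the new bond on the atom that carries the group, or N8-C1 at the other end of the azide? Do the two members end the step at different energies?

The level is ωB97M-V/def2-TZVP//B3LYP-D3(BJ)/def2-SVP in the gas phase, the energies are given in electronic energy and a barrier is counted from the separated molecules, unless something else is named. From the cyanomethyl member to the methoxymethyl member the barrier in electronic energy above the separated molecules at ωB97M-V/def2-TZVP//B3LYP-D3(BJ)/def2-SVP in the gas phase goes up by 2.0 kcal/mol, from 18.4 kcal/mol to 20.4 kcal/mol.

Now each transition state, one bond at a time. The group stands on N5. The bond to ask about next is N5-C4, and then N8-C1. How long is each of them in the two members? N8-C1 at the transition state of the cyanomethyl member, 2.14 Å, is shorter than N5-C4, 2.21 Å. N8-C1 at the transition state of the methoxymethyl member, 2.16 Å, is shorter than N5-C4, 2.20 Å.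

How far has each bond come on its way to the product? By bond order is meant the Wiberg bond order in the IAO basis, at B3LYP-D3(BJ)/def2-SVP. Set beside each other, the two members are about the same in the N5-C4 distance, the N8-C1 distance, the share of its change in bond order that N5-C4 has made and the share of its change in bond order that N8-C1 has made, all at the transition state. Where on the path do the two transition states stand? The transition state is early in both members.

The step closes with the five-membered ring in place. What energy separates the two sides of each reaction? The reaction energy in electronic energy between the separate, relaxed molecules of the two sides at ωB97M-V/def2-TZVP//B3LYP-D3(BJ)/def2-SVP in the gas phase for the cyanomethyl member, -36.7 kcal/mol, is lower than that for the methoxymethyl member, -35.0 kcal/mol.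

And how far does the effect on the barrier hang on the method used for the energies? The barrier in electronic energy above the separated molecules at B3LYP-D3(BJ)/def2-SVP in the gas phase for the cyanomethyl member, 11.8 kcal/mol, is lower than that for the methoxymethyl member, 13.3 kcal/mol.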